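Look at the two partners as drawn first. `[CH2:3]=[N+:4]=[N-:5]` is diazomethane: C3 is a bare methylene end, double-bonded to the central N4, and N5 is the terminal nitrogen. N4 carries the formal positive charge and N5 the formal negative one. `Clc1ccccc1C[C:1]#[CH:9]` is a terminal alkyne: C9 carries just its hydrogen, and C1 carries a methylene that links it to a benzene ring, with chlorine on the ring carbon next to the point of attachment. The two alkyne carbons differ and the two ends of the dipole differ, so there are two ways of joining them.

The substituted carbon at nitrogen path is `[CH2:3]=[N+:4]=[N-:5].Clc1ccccc1C[C:1]#[CH:9]>>Clc1ccccc1C[C:1]1=[CH:9][CH2:3][N:4]=[N:5]1`. Here C3-C9 forms and N5-C1 forms. The substituted carbon at carbon path is `[CH2:3]=[N+:4]=[N-:5].Clc1ccccc1C[C:1]#[CH:9]>>Clc1ccccc1C[C:1]1=[CH:9][N:5]=[N:4][CH2:3]1`. Here C3-C1 forms and N5-C9 forms. Each way makes two new bonds and closes a ring of five atoms as drawn, and in both products C3-N4 drops to a single bond and C1-C9 drops to a double bond. The difference in the drawings is the ring neighbour of C1 on the side of the dipole: N5 on one path, C3 on the other.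

The forecaster reasoned that C3 would carry the biggest coefficient in the highest occupied orbital of the dipole. It expected the lowest unoccupied orbital of the alkyne to have its biggest coefficient on C9. That pairing would join C3 to C9 and N5 to C1. The forecaster argued that the group on C1 would get in the way of the methylene end on the rival path. It thought that the slimmer nitrogen end would tolerate C1 better. The forecaster expected that the substituted carbon at nitrogen path would have the lower barrier.

For the energies, unless something else is named, an energy here is an electronic energy at ωB97M-V/def2-TZVP on geometries from B3LYP-D3(BJ)/def2-SVP in the gas phase and a barrier is counted from the separated molecules. The blind forecast that the substituted carbon at nitrogen path would have the lower barrier does not hold: the barrier in electronic energy above the separated molecules at ωB97M-V/def2-TZVP//B3LYP-D3(BJ)/def2-SVP in the gas phase on the substituted carbon at nitrogen path, 17.2 kcal/mol, and that on the substituted carbon at carbon path, 17.5 kcal/mol, are about the same.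

Now the geometry: what do the forming bonds look like at each saddle point? The reacting atoms form a ring of five atoms on both paths. With C1 next to N5, the optimised structure has 2.24 Å for C3-C9 and 2.38 Å for N5-C1 at the transition state of the substituted carbon at nitrogen path. With C1 next to C3, it has 2.24 Å for C3-C1 and 2.33 Å for N5-C9 at the transition state of the substituted carbon at carbon path.

How far have those bonds come? Here by bond order is meant the Wiberg bond order in the IAO basis, at B3LYP-D3(BJ)/def2-SVP. C3-C9 has covered 30% of the way to its product bond order at the transition state of the substituted carbon at nitrogen path, and N5-C1 has covered 21% of the way to its product bond order. On the other side, C3-C1 has covered 30% of the way to its product bond order at the transition state of the substituted carbon at carbon path, and N5-C9 has covered 23% of the way to its product bond order. The transition state is early in both paths.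

Back to the two barriers, side by side: the barrier in electronic energy above the separated molecules at ωB97M-V/def2-TZVP//B3LYP-D3(BJ)/def2-SVP in the gas phase of the substituted carbon at carbon path and that of the substituted carbon at nitrogen path lie 0.3 kcal/mol apart, which counts as about the same. For my notes, then, the substituted carbon at nitrogen path and the substituted carbon at carbon path lie too close to name a winner.

Now the products, `Clc1ccccc1CC1=CCN=N1` and `Clc1ccccc1CC1=CN=NC1`. The reaction energy in electronic energy between the separate, relaxed molecules of the two sides at ωB97M-V/def2-TZVP//B3LYP-D3(BJ)/def2-SVP in the gas phase on the substituted carbon at carbon path, -56.5 kcal/mol, is higher than that on the substituted carbon at nitrogen path, -58.0 kcal/mol.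

One last check on the barriers, using the method that supplied the geometries: the barrier in electronic energy above the separated molecules at B3LYP-D3(BJ)/def2-SVP in the gas phase on the substituted carbon at nitrogen path, 13.9 kcal/mol, and that on the substituted carbon at carbon path, 13.4 kcal/mol, are about the same.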